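The reactant `C[C:3](=[CH:1]\N)/[C:8](O)=[CH:9]\O` is a chain of four carbon atoms, C1, C3, C8 and C9, drawn with two double bonds. C1, one end of the chain, carries an amino group. C3 carries a methyl group. C8 and C9 each carry a hydroxyl group, and C9 is the other end of the chain. In the product `C[C:3]1=[C:8](O)[C@H:9](O)[C@@H:1]1N` the same four carbon atoms make up a ring of four, and C1 and C9 have become stereocentres. Only one new bond is needed: C9-C1 forms. Inside the chain, C8-C9 drops to a single bond, C3-C1 drops to a single bond, and C8-C3 rises to a double bond. The reacting atoms at the transition state form a ring of four atoms.

From the structures alone, the forecaster reasoned that this is a thermal ring closure of a conjugated diene with four electrons. It reasoned that the two terminal carbon atoms would twist in the same sense to let their lobes overlap across the gap. One transition state and no intermediate were expected, so the path should run in a single stage. The forecaster argued that the closure would cost energy, since the open chain would keep its enol and enamine conjugation and the small ring would give most of it up. A transition state with the termini already rotated and pyramidal was therefore expected, one that should look like the product. For the height, the forecaster assumed the parent closure as a starting value and expected the donor groups and the methyl group to trim it.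

Two conventions come first: energies are given in electronic energy at B3LYP-D3(BJ)/def2-SVP in the gas phase, unless something else is named, and a barrier is counted from the minimum at the reactant end of the path, and the bond orders are of Wiberg's kind, in the IAO basis. The thing to watch along the path is the gap between the two ends of the chain. On the way up, 26% into the stretch of the path in which the bonds change, the electronic energy at B3LYP-D3(BJ)/def2-SVP in the gas phase stands at 25.6 kcal/mol above the minimum at the reactant end of the path; C9-C1 is 2.54 Å long (bond order 0.16). The next place to look at the same gap is the top of the profile, where 60% into that stretch the energy stands at 36.8 kcal/mol; C9-C1 is 2.22 Å long (bond order 0.46). On the course of the bond changes: the blind forecast that the path would run in one stage holds: along the path the bonds change in one stage. On the place of the saddle point: the forecast that the transition state would be late does not hold: judged by how far the bond changes have come, the transition state is central. How high is the climb? For the path itself the calculation gives a barrier of 36.8 kcal/mol in electronic energy above the minimum at the reactant end of the path at B3LYP-D3(BJ)/def2-SVP in the gas phase. A single-point energy on the same geometries gives a barrier of 37.7 kcal/mol in electronic energy above the minimum at the reactant end of the path at ωB97M-V/def2-TZVP//B3LYP-D3(BJ)/def2-SVP in the gas phase. On the height: the blind forecast of 38.0 kcal/mol for the barrier in electronic energy above the minimum at the reactant end of the path at B3LYP-D3(BJ)/def2-SVP in the gas phase came out 1.2 kcal/mol too high, which counts as a hit.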